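Notes to self on the ring in `CC(C)C[C:2]1=[CH:1][CH:9]=[CH:7][C@@:5]1(C)[CH:8]=O`. Five carbons, and C5 is the one saturated ring atom: it carries a methyl group and the formyl group, whose carbon is C8. Its two ring neighbours differ. C2 bears an isobutyl group and sits in the double bond to C1, while C7 bears only a hydrogen and sits in the double bond to C9. C1 and C9 each bear a hydrogen and link the two double bonds. So the formyl group has two adjacent ring carbons to move to, and that is the fork.

First path, the shift away from the group: `CC(C)C[C:2]1=[CH:1][CH:9]=[CH:7][C@@:5]1(C)[CH:8]=O>>CC(C)C[C:2]1=[C:5](C)[C@H:7]([CH:8]=O)[CH:9]=[CH:1]1`. C8-C5 breaks and C8-C7 forms. The ring double bonds shift as well: C5-C2 rises to a double bond, C9-C1 rises to a double bond, C7-C9 drops to a single bond and C1-C2 drops to a single bond. C7 ends up holding the formyl group and its hydrogen.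

Second path, the shift onto the substituted carbon: `CC(C)C[C:2]1=[CH:1][CH:9]=[CH:7][C@:5]1(C)[CH:8]=O>>CC(C)C[C@@:2]1([CH:8]=O)[CH:1]=[CH:9][CH:7]=[C:5]1C`. The reactant is drawn as the mirror image of the one in the first path, but either enantiomer can take either path. C8-C5 breaks here too, and this time C8-C2 forms. C5-C7 and C1-C9 each rise to a double bond, while C2-C1 and C9-C7 each drop to a single bond. C2 ends up with the isobutyl group and the formyl group on one carbon and no hydrogen.

From these structures the forecaster reasoned that C8 would meet only a hydrogen at C7. It expected the new double bond C5-C2 to carry both the methyl and the isobutyl group, which would add alkyl stabilisation on the product side. The forecaster reasoned that on the other path C8 would have to approach C2 across the isobutyl group. It expected a quaternary centre at C2 and a new double bond C5-C7 with one substituent fewer. The forecaster thought that both effects would point the same way. The forecaster expected that the shift away from the group would have the lower barrier, and that the gap would be clear but moderate.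

What follows is electronic energy at ωB97M-V/def2-TZVP on geometries from B3LYP-D3(BJ)/def2-SVP in the gas phase, with each barrier counted from the reactant at its lowest located minimum, wherever nothing else is named. On the direction of the shift, the blind forecast that the shift away from the group path would have the lower barrier does not hold: the barrier in electronic energy above the reactant at its lowest located minimum at ωB97M-V/def2-TZVP//B3LYP-D3(BJ)/def2-SVP in the gas phase on the shift away from the group path, 15.1 kcal/mol, is higher than that on the shift onto the substituted carbon path, 13.5 kcal/mol. The blind forecast of 2.5 kcal/mol for the gap by which the shift away from the group path would lie below the other, both barriers taken in electronic energy above the reactant at its lowest located minimum at ωB97M-V/def2-TZVP//B3LYP-D3(BJ)/def2-SVP in the gas phase, came out 4.1 kcal/mol too large.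

Now to the saddle points themselves, path by path. By bond order is meant the Wiberg bond order in the IAO basis, by charge the IAO charge, at B3LYP-D3(BJ)/def2-SVP. Going to the first path, the optimised structure has C8-C7 at 1.84 Å and C8-C5 at 1.83 Å at the transition state of the shift away from the group path. C8-C5 and C8-C7 are about equally far along at the transition state of the shift away from the group path. On the second path, C8-C2 at the transition state of the shift onto the substituted carbon path, 1.87 Å, and C8-C5, 1.87 Å, are about the same. The transition state is central in both paths.

For the fork as a whole, the shift onto the substituted carbon path is favoured over the shift away from the group path, of the paths computed. In numbers, the barrier in electronic energy above the reactant at its lowest located minimum at ωB97M-V/def2-TZVP//B3LYP-D3(BJ)/def2-SVP in the gas phase of the shift onto the substituted carbon path lies 1.6 kcal/mol below that of the shift away from the group path.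

What differs at the two saddle points? Start with the bond that both paths break: C8-C5 at the transition state of the shift away from the group path, 1.83 Å, is shorter than that bond at the transition state of the shift onto the substituted carbon path, 1.87 Å. As for the atoms that both paths share, the two paths are about the same in the charge on C8 and the charge on C5, all at the transition state. The carbon that takes up the formyl group is a different atom on each path. The first path has -0.15 e on C7 at the transition state of the shift away from the group path, and the second has 0.01 e on C2 at the transition state of the shift onto the substituted carbon path.

As for where each shift lands, the reaction energy in electronic energy between the reactant and the product, each at its lowest located minimum at ωB97M-V/def2-TZVP//B3LYP-D3(BJ)/def2-SVP in the gas phase on the shift away from the group path, -1.1 kcal/mol, is lower than that on the shift onto the substituted carbon path, 0.0 kcal/mol. Last entry for later reference: the barrier in electronic energy above the reactant at its lowest located minimum at B3LYP-D3(BJ)/def2-SVP in the gas phase on the shift onto the substituted carbon path, 12.8 kcal/mol, is lower than that on the shift away from the group path, 14.2 kcal/mol.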